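Let us start with what stands on the board. The reactant `C=[CH:2][N:6]1[NH:8][C:9]1=C` is a three-membered ring made of two nitrogens and one carbon. The ring carbon C9 carries an exocyclic methylene group. N6 carries the vinyl group, attached through C2, and N8 carries a hydrogen. In the product `C=[CH:2][N@@H+:8]1[N-:6][C:9]1=C` the ring is still there, and so is the methylene group on C9, but the vinyl group now sits on N8, beside the hydrogen. As drawn, N8 then bears a formal positive charge and N6, with no substituent outside the ring, a formal negative one. With labels the change is `C=[CH:2][N:6]1[C:9](=C)[NH:8]1>>C=[CH:2][N@H+:8]1[C:9](=C)[N-:6]1`. Two bonds are at stake: N8-C2 forms and N6-C2 breaks. The vinyl carbon moves from one ring nitrogen to its neighbour.

What would one expect from the drawing alone? The forecaster reasoned that a product with separated charges should lie high above the neutral reactant when nothing surrounds the molecule. The forecaster concluded that the transition state should therefore be late. It pictured C2 bridging both nitrogens on the way across. Both partial bonds at C2 would then share one geometry, so the forecaster expected them to change together. The forecaster thought that such a shift would run in one stage, over one transition state. It reasoned that charge separation, the bridged arrangement and the loss of conjugation between nitrogen and vinyl group should all push the barrier up, and it guessed a value for it.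

Now we walk the path from the reactant end. We need two conventions before any number goes on the board. On energies: unless something else is named, an energy here is an electronic energy at B3LYP-D3(BJ)/def2-SVP in the gas phase, and a barrier is counted from the minimum at the reactant end of the path. On the electronic bookkeeping: the charges are IAO charges and the bond orders are of Wiberg's kind, in the IAO basis.

We stop on the way up and look at C2 and its distances to the two nitrogens: 23% into the stretch of the path in which the bonds change, the electronic energy at B3LYP-D3(BJ)/def2-SVP in the gas phase stands at 44.8 kcal/mol above the minimum at the reactant end of the path; N8-C2 is 1.91 Å long (bond order 0.17), N6-C2 is 1.55 Å long (0.90).

Next we ask how high the top lies. At the level of the geometry, the calculation gives a barrier in electronic energy above the minimum at the reactant end of the path at B3LYP-D3(BJ)/def2-SVP in the gas phase that comes to 66.8 kcal/mol. Single points on the same geometries yield a barrier in electronic energy above the minimum at the reactant end of the path at ωB97M-V/def2-TZVP//B3LYP-D3(BJ)/def2-SVP in the gas phase that comes to 65.3 kcal/mol. Set against that height, the blind forecast of 50.0 kcal/mol for the barrier in electronic energy above the minimum at the reactant end of the path at B3LYP-D3(BJ)/def2-SVP in the gas phase came out 16.8 kcal/mol too low.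

Where along the path does this top stand? The transition state comes at 55% of the stretch of the path in which the bonds change. On its position, then: the blind forecast that the transition state would be late does not hold: judged by how far the bond changes have come, the transition state is central.

Past the top, we look at the same two distances from C2 again, now on the product side: 75% into the stretch of the path in which the bonds change, the electronic energy at B3LYP-D3(BJ)/def2-SVP in the gas phase stands at 57.9 kcal/mol above the minimum at the reactant end of the path; N8-C2 is 1.55 Å long (bond order 0.84), N6-C2 is 1.88 Å long (0.26).

How do the two bonds share the stretch between these stops? For the new bond, N8-C2 reaches half of its change at 49% of the stretch of the path in which the bonds change. For the old one, N6-C2 reaches half of its change at 54% of that stretch. As for the sequence, the blind forecast that the two bonds would change together along the path is left without a verdict here.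

That leaves the overall form of the path from one minimum to the other. The forecast that the path would run in one stage holds: the path has a single stage.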